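I start with what the forecaster could see. It had the drawn structures, the list of bonds that change, the method and the medium. It had no energy, no length and no bond order from any calculation.

The same drawings lie before me. The reactant is `C[CH:8]1O[C:5](=O)[CH:2](N)[C:9]1=O`, a ring of five atoms. C8 carries a methyl group and is joined to the ring oxygen. C5 is the ester carbonyl carbon. C2 carries the amino group. C9 is the ketone carbon. The products are `C[CH:8]1O[C:5]1=O` and `N[CH:2]=[C:9]=O`. I go through the bonds one by one. C8-C5 forms. C8-C9 breaks. C2-C5 breaks. That leaves C8, the ring oxygen and C5 as a ring of three atoms, and C2 and C9 leave as the second fragment. I commit to that reading and move on.

Now the forecaster's reasoning. The forecaster pictured C5 moving from C2 over to C8 while C8-C9 opens, all in one motion. The forecaster judged both products to be high in energy. It reasoned that the transition state should therefore lie toward the product side. The forecaster argued that the ring would have to contort to carry C5 across to C8. It reasoned that the cost of the small ring would be paid on the way up, so the barrier should be very high. The forecaster expected the new C8-C5 contact to be fairly short already. It expected C8-C9 to be stretched beyond that.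

I turn to the geometry of the saddle point. The reacting atoms C8, C5, C2 and C9 form a ring of four atoms there. The vibrational analysis has a single imaginary frequency of 455i cm-1. I take the new bond. The optimised structure has C8-C5 at 1.61 Å at the transition state. The forecast of 2.05 Å for C8-C5 was 0.44 Å too long. For reference, the finished small ring shows C8-C5 at 1.45 Å at the product end of the path.

Next the ring bond to the ketone carbon. It starts with C8-C9 at 1.53 Å at the reactant end of the path. At the top I find C8-C9 at 2.56 Å at the transition state. On this distance, the forecast of 2.20 Å for C8-C9 was 0.36 Å too short.

The third bond remains. The reactant has C2-C5 at 1.53 Å at the reactant end of the path, and the saddle point has C2-C5 at 1.64 Å at the transition state.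

How far has each bond come? A convention is needed here: bond orders are Wiberg bond orders in the IAO basis and charges are IAO charges, at B3LYP-D3(BJ)/def2-SVP. For the new bond, C8-C5 has covered 73% of the way to its product bond order at the transition state. For the bond to the ketone carbon, C8-C9 has covered 89% of the way to its product bond order. For the bond to the amino-bearing carbon, C2-C5 has covered 22% of the way to its product bond order. In the sequence, along the path C2-C5 lags behind C8-C9, and along the path C8-C5 changes before C2-C5. Over all of them, the three forming and breaking bonds have made 61% of their change in bond order on average at the transition state. Where the saddle point lies on the path: the blind forecast that the transition state would be late holds: this is a late transition state.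

Only the energies are left. I fix the convention once: what follows is electronic energy at M06-2X/def2-TZVP on geometries from B3LYP-D3(BJ)/def2-SVP in the gas phase wherever nothing else is named, with each barrier counted from the minimum at the reactant end of the path. From end to end the calculation gives a 57.3 kcal/mol reaction energy in electronic energy between the minima at the two ends of the path at M06-2X/def2-TZVP//B3LYP-D3(BJ)/def2-SVP in the gas phase. How high is the climb? Two other methods come in as a check. One gives a barrier in electronic energy above the minimum at the reactant end of the path at B3LYP-D3(BJ)/def2-SVP in the gas phase that comes to 96.3 kcal/mol. The other gives a barrier in electronic energy above the minimum at the reactant end of the path at ωB97M-V/def2-TZVP//B3LYP-D3(BJ)/def2-SVP in the gas phase that comes to 96.4 kcal/mol. The reference value is a barrier in electronic energy above the minimum at the reactant end of the path at M06-2X/def2-TZVP//B3LYP-D3(BJ)/def2-SVP in the gas phase that comes to 94.0 kcal/mol. The blind forecast of 55.0 kcal/mol for the barrier in electronic energy above the minimum at the reactant end of the path at M06-2X/def2-TZVP//B3LYP-D3(BJ)/def2-SVP in the gas phase was 39.0 kcal/mol too low.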